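What barrier and what transition state belong to the step `N[CH:3](/[CH:6]=[CH:8]\[NH2:1])[CH3:9]>>[H]/[N:1]=[CH:8]/[CH:6]=[CH:3]/N.[CH4:9]`?

The forecaster could see the structures, the bonds that change, the level and the medium, and it could see no number of the calculation. In the reactant `[CH3:9][CH:3](N)/[CH:6]=[CH:8]\[NH2:1]`, H1 is one of the hydrogens on N1, and N1 is bonded to C8. C8 is doubly bonded to C6, and C6 is bonded to the saturated carbon C3. C3 carries the amino group and the methyl carbon C9. The products are `[H]/[N:1]=[CH:8]/[CH:6]=[CH:3]/N` and `[CH4:9]`, which is methane. N1-H1 breaks, C9-C3 breaks and C9-H1 forms. C8-N1 rises to a double bond, C8-C6 drops to a single bond and C6-C3 rises to a double bond. At the transition state the reacting atoms form a ring of six atoms.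

The forecaster reasoned that this step would be difficult. It reasoned that the bond to the methyl group would be strong and would have no polarisation to help it leave. It also thought that C9 would be only weakly prepared to take a hydrogen from a nitrogen. The forecaster expected help from the amino group on C3. Its lone pair should push electron density into the developing C6-C3 double bond and should stabilise partial positive character at C3. The forecaster judged that this help would offset part of the cost of breaking the bond to the methyl group. At the saddle point the C9-C3 bond should be stretched but not severed. The N1-H1 bond should have lengthened as well. The forecaster expected bond breaking and bond forming to be comparably advanced, so that the transition state would be central.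

Now the energies. The level is ωB97M-V/def2-TZVP//B3LYP-D3(BJ)/def2-SVP in the gas phase and the energies are given in electronic energy, unless something else is named; a barrier is counted from the minimum at the reactant end of the path. Over the whole step the calculation finds a 7.7 kcal/mol reaction energy in electronic energy between the minima at the two ends of the path at ωB97M-V/def2-TZVP//B3LYP-D3(BJ)/def2-SVP in the gas phase. The climb itself comes out as a 55.6 kcal/mol barrier in electronic energy above the minimum at the reactant end of the path at ωB97M-V/def2-TZVP//B3LYP-D3(BJ)/def2-SVP in the gas phase. The blind forecast of 55.0 kcal/mol for the barrier in electronic energy above the minimum at the reactant end of the path at ωB97M-V/def2-TZVP//B3LYP-D3(BJ)/def2-SVP in the gas phase was 0.6 kcal/mol too low, which counts as a hit.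

Next come the changing bonds at the saddle point. The bond that loses H1 runs from an N1-H1 distance of 1.01 Å at the reactant end of the path to an N1-H1 distance of 1.14 Å at the transition state. The forecast of 1.30 Å for N1-H1 was 0.16 Å too long. For the carbon-carbon bond that breaks, the optimised structures have a C9-C3 distance of 1.54 Å at the reactant end of the path and a C9-C3 distance of 2.42 Å at the transition state. The forecast of 2.20 Å for C9-C3 was 0.22 Å too short. On the receiving side of the hydrogen transfer stand a C9-H1 distance of 1.62 Å and a C9-H1 distance of 1.10 Å at the product end of the path.

How far has each bond come at that point? The bond orders are of Wiberg's kind, in the IAO basis and the charges are IAO charges, at B3LYP-D3(BJ)/def2-SVP. The three bonds that form or break show a bond order of 0.63 for N1-H1 at the transition state, a bond order of 0.28 for C9-H1 and a bond order of 0.32 for C9-C3. Along the chain between N1 and C3, the computed structure carries a bond order of 1.39 for C8-N1, a bond order of 1.48 for C8-C6 and a bond order of 1.31 for C6-C3. The charge on the methyl carbon stands at -0.39 e on C9 at the reactant end of the path and -0.65 e on C9 at the transition state. For the hydrogen transfer, N1-H1 has covered 32% of the way to its product bond order, and C9-H1 has covered 29% of the way to its product bond order. For the carbon skeleton, C9-C3 has covered 67% of the way to its product bond order. The breaking of C9-C3 thus runs ahead of the forming of C9-H1, whereas the forecaster expected breaking and forming to be comparably advanced. On average the three forming and breaking bonds stand at 43% of their change in bond order. The blind forecast that the transition state would be central holds: the saddle point is central.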